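Here is the drawing that you and the forecaster both start from: `CC(C)(C)[N+:9](=[CH2:5])[O-:7].NC(=O)[CH:2]=[CH2:6]>>CC(C)(C)[N:9]1[CH2:5][CH2:6][C@@H:2](C(N)=O)[O:7]1`. The forecaster reasoned at once that C5, N9 and O7 would act as one three-centre system holding four electrons, and that this system would add across the double bond of the other molecule. The step drawn here, read from left to right, is a 1,3-dipolar cycloaddition of a nitrone to an alkene. Partner A is `[CH2:5]=[N+:9]([O-:7])C(C)(C)C`, which bears C5, O7 and N9, and partner B is `[CH2:6]=[CH:2]C(N)=O`, which bears C2 and C6.

Now read the drawing with me. In partner A, C5 is a methylene end joined by a double bond to N9, and N9 bears the tert-butyl group and a formal positive charge. O7 bears the formal negative charge. In partner B, C6 is the methylene end of the double bond, and C2 bears the carbamoyl group. What has to change? Two bonds form, C5-C6 and O7-C2, and a ring of five atoms closes: N9, C5, C6, C2 and O7. C5-N9 drops to a single bond, and C6-C2 drops to a single bond.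

What would a forecaster make of the two new bonds? The forecaster reasoned that C5-C6 would form more readily. It thought the nitrone carbon was electron rich, probably a mistake since a nitrone's electron-rich, nucleophilic end is the oxygen, and it thought the terminal alkene carbon was the electrophilic site activated by the amide. It expected C5-C6 to be the shorter of the two at the transition state, with O7-C2 lagging behind. How far along would the step be at its summit? The forecaster reasoned that both bonds would still stand well short of their final lengths. The forecaster concluded that the transition state would be early, since two sigma bonds would arise from one pi bond of each partner in a strongly exothermic step. And how high would the climb be? The forecaster reasoned from a nitrone meeting a moderately activated alkene and settled on one figure for the electronic barrier.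

Now to the calculation, and to the geometry before anything else. Where does C5-C6 finish? The closed ring has a C5-C6 distance of 1.53 Å at the product end of the path. At the saddle point, the optimised structure has a C5-C6 distance of 2.01 Å at the transition state, and the forecast of 2.20 Å for C5-C6 was 0.19 Å too long. What about the other new bond? The closed ring carries an O7-C2 distance of 1.42 Å at the product end of the path. The saddle point shows an O7-C2 distance of 2.25 Å at the transition state. The forecast of 2.40 Å for O7-C2 was 0.15 Å too long, which counts as a hit.

Lengths are one measure, and you can also count electrons between atoms. For that step, charges are IAO charges and bond orders are Wiberg bond orders in the IAO basis, at B3LYP-D3(BJ)/def2-SVP. How far have the new bonds come? C5-C6 stands at 49% of its change in bond order at the transition state, and O7-C2 stands at 29% of its change in bond order. On average the two forming bonds stand at 39% of their change in bond order. The blind forecast that the transition state would be early holds: this is an early transition state. What of the bonds already present in the two molecules? The saddle point has a C5-N9 bond order of 1.32 at the transition state, a C6-C2 bond order of 1.46 and an N9-O7 bond order of 1.25. Does any charge pass between the molecules on the way there? Partner A has given up 0.04 e of charge at the transition state, and partner B has taken up 0.04 e of charge at the transition state. How many stages does the path have? The path runs in one stage.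

That leaves the energy. For these numbers, the setting, unless another is named: electronic energy, ωB97M-V/def2-TZVP//B3LYP-D3(BJ)/def2-SVP, the gas phase, with a barrier measured from the separated molecules. Across the whole step, the calculation gives a reaction energy of -37.6 kcal/mol at ωB97M-V/def2-TZVP//B3LYP-D3(BJ)/def2-SVP in the gas phase, in electronic energy, between the separate, relaxed molecules of the two sides. And the climb to the saddle point? It comes out as a barrier of 7.0 kcal/mol at ωB97M-V/def2-TZVP//B3LYP-D3(BJ)/def2-SVP in the gas phase, in electronic energy, above the separated molecules. The blind forecast of 14.0 kcal/mol for the barrier in electronic energy above the separated molecules at ωB97M-V/def2-TZVP//B3LYP-D3(BJ)/def2-SVP in the gas phase was 7.0 kcal/mol too high.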